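In `c1ccc([N+:2](=[CH2:1])[O-:3])cc1.Fc1cccc([C:5]#[CH:9])c1>>Fc1cccc([C:5]2=[CH:9][O:3][N:2](c3ccccc3)[CH2:1]2)c1`, a phenyl group sits on N2 of the nitrone, and an aryl ring with fluorine meta to the point of attachment sits on C5 of the alkyne; C1 is a methylene end with two hydrogens, and C9 is the terminal alkyne carbon with one hydrogen. As drawn, from left to right, this step is a 1,3-dipolar cycloaddition of a nitrone to an alkyne. The nitrone supplies three atoms in a row, C1, N2 and O3. C1 is doubly bonded to N2, which also holds the phenyl group and O3. As drawn, N2 carries a formal positive charge and O3 a formal negative charge. The alkyne supplies two atoms, C5 and C9, joined by a triple bond. Two bonds form: C1-C5 joins the methylene carbon to the aryl-bearing alkyne carbon, and O3-C9 joins the oxygen to the terminal alkyne carbon. C1-N2 drops to a single bond, and C5-C9 goes from a triple bond to a double bond. The product carries no formal charges, and its nitrogen has three single bonds, to C1, O3 and the phenyl group. The ring drawn in the product has five members, one nitrogen and one oxygen among them, and its one double bond is C5-C9. A solvent model enters by single points alone, on the geometries optimised in the gas phase; one level serves throughout, B3LYP-D3(BJ)/def2-SVP, and the energies are electronic; the zero of every barrier is the separated molecules. From the gas phase to a conductor-like polarizable continuum model of toluene this step's barrier goes from 5.7 kcal/mol to 7.3 kcal/mol; that makes a shift of +1.6 kcal/mol. With 474 steps of this class counted, the shifts centre on a median of +2.1 kcal/mol, with eight of ten inside +1.3 kcal/mol to +2.7 kcal/mol; this step belongs to those counted and lies within that span. With a further step of the class in view, add 2.1 kcal/mol to the value in the gas phase, and the result estimates that step's barrier in the conductor-like model of toluene, plus or minus 0.8 kcal/mol, the farthest that the span runs from its median; the margin is as wide as the shift scatters in the class and says nothing of a model's accuracy. With this step's own numbers the rule reads 5.7 kcal/mol plus 2.1 kcal/mol, or 7.8 kcal/mol; computed in the conductor-like model of toluene, the barrier is 7.3 kcal/mol; the two lie 0.5 kcal/mol apart, inside the margin; the barrier in the gas phase, left as it is, lies 1.6 kcal/mol from the value computed in the conductor-like model of toluene.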